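The task is to follow the step `CS(=O)(=O)[N:1]=[N+:2]=[N-:5].FC(F)(F)OC[C:4]#[CH:6]>>CS(=O)(=O)[n:1]1[n:2][n:5][cH:6][c:4]1COC(F)(F)F` from the reactant end of its path to the product end, and to state where the transition state lies and how high the barrier is.

At the reactant end stand two molecules, the azide `CS(=O)(=O)[N:1]=[N+:2]=[N-:5]` and the alkyne `[CH:6]#[C:4]COC(F)(F)F`. In the azide a chain of three nitrogen atoms runs N1, N2, N5. N1 carries the methanesulfonyl group, N2 carries the formal positive charge and N5 the formal negative charge. In the alkyne, C4 and C6 are joined by a triple bond. C6 is the terminal carbon and bears the hydrogen atom. C4 bears the methylene group, whose oxygen links it to the trifluoromethyl group.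

The drawn product `CS(=O)(=O)[n:1]1[n:2][n:5][cH:6][c:4]1COC(F)(F)F` holds a five-membered ring. That ring runs N1, N2, N5, C6, C4 and back to N1. Two bonds form, N1-C4 and N5-C6. In the product each end of the azide chain is thus bonded to one carbon of the alkyne: N1 to C4, the carbon with the substituent, and N5 to C6, the carbon with the hydrogen. The sulfonyl group stays on N1 and the methylene group stays on C4, so these two substituents stand on neighbouring ring atoms. N2-N5 and C4-C6 remain in the drawing as bonds of the ring.

The step drawn here, read from left to right, is a 1,3-dipolar cycloaddition of an azide to an alkyne.

Unless something else is named, an energy here is an electronic energy at B3LYP-D3(BJ)/def2-SVP in the gas phase and a barrier is counted from the complex of the two partners. The bond orders are of Wiberg's kind, in the IAO basis. Along the path the bonds change in one stage.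

Where does the transition state lie? The transition state is reached at 31% of the stretch of the path in which the bonds change. The atoms to look at there are N1 and C4, and N5 and C6: at 31% of the stretch of the path in which the bonds change, the electronic energy at B3LYP-D3(BJ)/def2-SVP in the gas phase is 19.5 kcal/mol above the complex of the two partners, with N1-C4 at 2.18 Å (bond order 0.26), N5-C6 at 2.13 Å (0.33).

How high is the barrier? The climb comes out as a barrier of 19.5 kcal/mol above the complex of the two partners, in electronic energy at B3LYP-D3(BJ)/def2-SVP in the gas phase. Its companion figure is a barrier of 23.5 kcal/mol above the complex of the two partners, in electronic energy at ωB97M-V/def2-TZVP//B3LYP-D3(BJ)/def2-SVP in the gas phase.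

How far along is the transition state by bond order? The two forming bonds have made 23% of their change in bond order at the transition state, on average: by that measure (under 40% early, over 60% late) it is early; where it lies on the way, in per cent of the stretch, is another measure.

Then N1-C4 and N5-C6 are the bonds to read again: at 96% of the stretch of the path in which the bonds change, the electronic energy at B3LYP-D3(BJ)/def2-SVP in the gas phase is 44.7 kcal/mol below the complex of the two partners, with N1-C4 at 1.50 Å (bond order 1.09), N5-C6 at 1.42 Å (1.24).

The path goes on beyond the point at 96% of that stretch: the energy there is still 15.1 kcal/mol above the minimum at the product end of the path. The calculation gives a reaction energy of -59.8 kcal/mol between the minima at the two ends of the path, in electronic energy at B3LYP-D3(BJ)/def2-SVP in the gas phase.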